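Look at the two partners as drawn: `C[Si](C)(C)/[CH:5]=[CH:3]/[CH:7]=[CH2:9].N#C[C:4]#[CH:8]>>C[Si](C)(C)[C@@H:5]1[CH:3]=[CH:7][CH2:9][CH:8]=[C:4]1C#N`. The trimethylsilyl group sits on C5, at one end of the carbon chain C5, C3, C7, C9, and the other end, C9, is a plain methylene. In the alkyne, the cyano group sits on C4 and C8 carries a hydrogen. The step drawn here, read from left to right, is a Diels-Alder reaction with an alkyne as the dienophile.

Reading the product, C9-C8 and C5-C4 are the new bonds, and they close a six-membered ring. C7-C3 rises to a double bond. C9-C7 drops to a single bond, and C3-C5 drops to a single bond. C8-C4 is a double bond in the product. The new bond C5-C4 joins the carbon with the silyl group to the carbon with the cyano group, so those two groups end up on neighbouring ring carbons.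

Before I use a barrier for this step, I want to know what it is worth. How much does the number change with the level, and how high is it at each one? The saddle point and the minima on both sides were optimised at B3LYP-D3(BJ)/def2-SVP, and every other level here is a single point on those geometries. The level is B3LYP-D3(BJ)/def2-SVP in the gas phase, the energies are given in electronic energy and a barrier is counted from the separated molecules, unless something else is named.

Taking the basis set on its own, set against B3LYP-D3(BJ)/def2-SVP, B3LYP-D3(BJ)/def2-TZVP//B3LYP-D3(BJ)/def2-SVP raises the barrier, counted from the separated molecules, by 3.3 kcal/mol; both barriers are in electronic energy in the gas phase. With the basis set kept and the functional changed, set against B3LYP-D3(BJ)/def2-SVP, PBE0-D3(BJ)/def2-SVP//B3LYP-D3(BJ)/def2-SVP lowers the barrier, counted from the separated molecules, by 1.3 kcal/mol; both barriers are in electronic energy in the gas phase. With both functional and basis set changed, set against B3LYP-D3(BJ)/def2-SVP, M06-2X/6-311+G(d,p)//B3LYP-D3(BJ)/def2-SVP raises the barrier, counted from the separated molecules, by 6.2 kcal/mol; both barriers are in electronic energy in the gas phase.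

Now the barriers themselves, starting from the geometry's own level. The calculation has a barrier of 11.2 kcal/mol in electronic energy above the separated molecules at B3LYP-D3(BJ)/def2-SVP in the gas phase. The first single point comes to a barrier of 14.5 kcal/mol in electronic energy above the separated molecules at B3LYP-D3(BJ)/def2-TZVP//B3LYP-D3(BJ)/def2-SVP in the gas phase. The second gives a barrier of 9.9 kcal/mol in electronic energy above the separated molecules at PBE0-D3(BJ)/def2-SVP//B3LYP-D3(BJ)/def2-SVP in the gas phase. The third gives a barrier of 17.4 kcal/mol in electronic energy above the separated molecules at M06-2X/6-311+G(d,p)//B3LYP-D3(BJ)/def2-SVP in the gas phase.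

What about the far end of the path, the finished ring against the two starting molecules? In the same order of levels, the step begins with a reaction energy that comes to -69.5 kcal/mol in electronic energy between the separate, relaxed molecules of the two sides at B3LYP-D3(BJ)/def2-SVP in the gas phase. The first single point has a reaction energy that comes to -62.6 kcal/mol in electronic energy between the separate, relaxed molecules of the two sides at B3LYP-D3(BJ)/def2-TZVP//B3LYP-D3(BJ)/def2-SVP in the gas phase. The second has a reaction energy that comes to -80.2 kcal/mol in electronic energy between the separate, relaxed molecules of the two sides at PBE0-D3(BJ)/def2-SVP//B3LYP-D3(BJ)/def2-SVP in the gas phase. The third has a reaction energy that comes to -68.2 kcal/mol in electronic energy between the separate, relaxed molecules of the two sides at M06-2X/6-311+G(d,p)//B3LYP-D3(BJ)/def2-SVP in the gas phase.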